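`[CH:7]#[N+:9][NH-:8].CC(=O)N(C)[C:1](C)=[CH2:4]>>CC(=O)N(C)[C@:1]1(C)[CH:7]=[N:9][NH:8][CH2:4]1`

`[CH:7]#[N+:9][NH-:8].CC[C:1](C)=[CH2:4]>>CC[C@:1]1(C)[CH:7]=[N:9][NH:8][CH2:4]1`

One class holds both reactions shown: taken from left to right as drawn, either one is a 1,3-dipolar cycloaddition of a nitrile imine to an alkene.

The single change between the two members: C1 of the alkene carries an acetyl(methyl)amino group in the acetyl(methyl)amino member and an ethyl group in the ethyl member. Left-hand side, both members: two separate molecules. One is the nitrile imine, a chain of C7, N9 and N8, with a positive formal charge on N9 and a negative formal charge on N8. The other is the alkene, with its double bond between C1 and the terminal carbon C4. Right-hand side, both members: one molecule, a five-membered ring running C1, C7, N9, N8, C4 and back to C1, with no formal charges. New bonds in both members: C7-C1 forms and N8-C4 forms. C1-C4 drops to a single bond, and C7-N9, drawn triple on the left-hand side, is drawn double on the right-hand side. The changed group sits directly on C1, an atom whose bonds change, on both sides. On the left-hand side C1 is an alkene carbon; on the right-hand side it is a ring carbon bonded to C7 and C4. The atom of the group bound to C1 is a nitrogen in the acetyl(methyl)amino member and a methylene carbon in the ethyl member.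

The same structures, optimised at B3LYP-D3(BJ)/def2-SVP, are used for both kinds of energy, and the harmonic frequencies come from that level; two reaction energies within 1.0 kcal/mol of each other are too close to call; otherwise the more negative one is named as the lower; what is compared throughout is the reaction energy at B3LYP-D3(BJ)/def2-SVP in the gas phase; for both members the reaction energy is taken between the separate, relaxed molecules of the two sides, right-hand side less left-hand side; in the free energies the temperature is 298.15 K and each molecule is an ideal gas at 1 atm; a product that is one molecule has less free motion than the two reactants had, and only the free energy counts that loss of entropy.

For the reaction energy in electronic energy the calculation returns -56.6 kcal/mol for the acetyl(methyl)amino member and -60.4 kcal/mol for the ethyl member: the ethyl member is lower in reaction energy by 3.8 kcal/mol.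

The acetyl(methyl)amino member has a reaction energy of -36.6 kcal/mol in free energy, the ethyl member one of -41.4 kcal/mol: a difference of 4.8 kcal/mol, and the ethyl member lies lower.

The ethyl member's reaction energy less the acetyl(methyl)amino member's equals the energy of an exchange on paper, in which the ethyl member's reaction runs forwards and the acetyl(methyl)amino member's backwards.

On going from electronic energy to free energy the reaction energy of the acetyl(methyl)amino member shifts by +20.0 kcal/mol, the one of the ethyl member by +19.0 kcal/mol; the difference was -3.8 kcal/mol and becomes -4.8 kcal/mol: a change of 1.0 kcal/mol.

For 178 counted pairs from 213 reactions of the class, 0.4 kcal/mol is the median size of a difference's change, 19.4 kcal/mol that of a reaction energy's shift; in eight pairs out of ten the change is 0.8 kcal/mol or less; 123 pairs can be ranked in electronic energy, and in free energy the ranking is unchanged in 113, reversed in none and lost, as too close, in 10; this pair was itself counted for the class.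

In the case of one more pair from this class, the difference in electronic energy is kept as the estimate in free energy, with 0.8 kcal/mol either way covering eight cases out of ten; of the 123 ranked pairs the ranking survives in 113; one reaction energy alone shifts by 19.4 kcal/mol in the median, at least double the 0.4 kcal/mol of a difference; what is measured is the change of the kind of energy, not the error of the harmonic treatment.

Held against that rule, this pair's difference changes by 1.0 kcal/mol, outside the rule's 0.8 kcal/mol; the ranking is the same both times: the ethyl member lies lower in electronic energy and in free energy.

How often such an estimate holds was counted on some computed cases of the class; for further cases it may hold less often.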